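The bonds to make and break go by their atom labels in `N#C[CH:9]=[CH2:4].FC(F)(F)[C:10](=[O:8])[O:7][OH:2]>>N#C[C@H:9]1[CH2:4][O:2]1.FC(F)(F)[C:10]([OH:8])=[O:7]`. As drawn, from left to right, this step is an epoxidation of an alkene by a peracid (the Prilezhaev reaction). Three bonds form: C4-O2, C9-O2 and H2-O8. Two break: O2-H2 and O2-O7. Now the partners. The alkene `[CH2:4]=[CH:9]C#N` has its double bond between C4 and C9. C4 is a bare methylene end with two hydrogens and no substituent. C9 bears one hydrogen and the cyano group, and the cyano group has no bond on my list of changes. The peracid `[O:8]=[C:10]([O:7][OH:2])C(F)(F)F` reads as a chain: the trifluoromethyl group on C10, C10 double-bonded to O8 and single-bonded to O7, O7 single-bonded to O2, and O2 capped by H2. So O2 is the outer oxygen of the peroxide unit, and it is the oxygen that passes to the alkene. O2 gives up H2 and its link to O7 and takes C4 and C9 as its two new neighbours. C4-C9 drops to a single bond. H2 lands on O8, the carbonyl oxygen of the peracid, and C10-O8 drops to a single bond. O7-C10 rises to a double bond, so the two oxygens on C10 trade roles. The new ring in `N#C[C@H:9]1[CH2:4][O:2]1` is three-membered, made of C4, C9 and O2, with the cyano group and one hydrogen on C9 and two hydrogens on C4; C9 is drawn as a stereocentre. The other product, `[O:7]=[C:10]([OH:8])C(F)(F)F`, is a carboxylic acid that keeps the trifluoromethyl group on C10. On geometries from B3LYP-D3(BJ)/def2-SVP throughout: electronic energies in the gas phase, with barriers from the separated molecules. The barrier of this step: 14.0 kcal/mol at B3LYP-D3(BJ)/def2-SVP; 26.9 kcal/mol at ωB97M-V/def2-TZVP; the move, +12.9 kcal/mol. Of its class 149 steps are computed alike: for them that move has a median of +12.4 kcal/mol, and eight of ten lie between +10.9 kcal/mol and +13.4 kcal/mol: this step lies inside that span. What to allow for on a next step of this class computed alike: 1.5 kcal/mol around the barrier at B3LYP-D3(BJ)/def2-SVP with the class's median added, as in eight of ten or more of these steps. This step's own sum, 26.4 kcal/mol, misses its barrier at ωB97M-V/def2-TZVP by 0.5 kcal/mol: within the allowance.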